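`O=[C:8]=[C:9](F)F.CO[C:3]#[CH:1]>>CO[C:3]1=[CH:1][C:9](F)(F)[C:8]1=O`

`O=[C:8]=[C:9](F)F.Cl[C:3]#[CH:1]>>O=[C:8]1[C:9](F)(F)[CH:1]=[C:3]1Cl`

Read from left to right, both reactions drawn here are of one class: each is a [2+2] cycloaddition of a ketene with an alkyne to a cyclobutenone.

The methoxy member and the chloro member share one ketene, in which C8 is doubly bonded to oxygen and to C9, and C9 bears two fluorine atoms. The second molecule in each is a terminal alkyne, with C1 carrying a hydrogen atom and triply bonded to C3. In both reactions two bonds form, C9-C1 and C8-C3, and no bond breaks. C9-C8 drops to a single bond, and C3-C1 is drawn triple in the alkyne and double in the product. The one group that is changed stands on C3, an atom that gains a bond: the methoxy member has a methoxy group there, attached through its oxygen, and the chloro member has a chlorine atom. Each product is a cyclobutenone, a four-membered ring of C8, C9, C1 and C3, with C8 as the ketone carbon and the two fluorine atoms on C9.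

Which barrier is the lower is said only for gaps over 1.0 kcal/mol; each structure is optimised at B3LYP-D3(BJ)/def2-SVP, and the harmonic frequencies are computed on it at the same level; for either member a barrier is the height above the separated molecules; the level and the medium stay the same throughout: B3LYP-D3(BJ)/def2-SVP, in the gas phase; for the free energies every molecule counts as an ideal gas at 1 atm and 298.15 K; the free energy, unlike the electronic energy, counts that two separate molecules give up free motion to reach one saddle point. In electronic energy one finds a barrier of 2.8 kcal/mol for the methoxy member and of 7.9 kcal/mol for the chloro member: the two lie 5.1 kcal/mol apart, and the methoxy member has the lower barrier. For the methoxy member the barrier in free energy is 14.6 kcal/mol, for the chloro member it is 18.3 kcal/mol, a gap of 3.7 kcal/mol with the methoxy member as the lower. The barriers move by +11.8 kcal/mol for the methoxy member and by +10.4 kcal/mol for the chloro member between electronic energy and free energy; the gap, the chloro member's barrier less the methoxy member's, goes from +5.1 kcal/mol to +3.7 kcal/mol: a move of 1.4 kcal/mol. Among 66 counted pairs that 59 reactions of the class form, a single barrier moves by a median of 11.6 kcal/mol, the gap of a pair by a median of 1.0 kcal/mol, signs left aside; eight of ten gaps stay within 1.9 kcal/mol; 57 of the pairs have a gap that is called in electronic energy: in free energy the order is kept in 51 of these, turned round in none and too close to call in 6; this pair is one of those counted. When a further pair of the class is taken up, what the gap is in electronic energy serves as the estimate in free energy, and eight of ten stay within 1.9 kcal/mol of that; the barriers themselves move at least twice as far: 11.6 kcal/mol in the median against 1.0 kcal/mol; how true the harmonic treatment is lies outside these numbers. Here the gap moves by 1.4 kcal/mol, which is within the allowance of 1.9 kcal/mol; the methoxy member has the lower barrier in electronic energy and in free energy alike: the order holds.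

How often such an estimate holds was counted on some computed cases of the class; for further cases it may hold less often.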